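I start with the two molecules as drawn. The diene is `CO[C:6]([CH:1]=[CH2:3])=[CH2:4]`. A methoxy group sits on C6, an inner carbon of the diene. C1 is the other inner carbon and carries only hydrogen. C3 and C4 are the two methylene ends. The partner is `O=[N+]([O-])[CH:2]=[CH2:9]`. Its nitro group sits on C2, and C9 is a plain methylene end.

Now the bookkeeping. Two bonds form: C3-C9 and C4-C2. That puts the nitro-bearing carbon beside C4, the end next to the methoxy carbon. C3-C1 drops to a single bond. C6-C4 drops to a single bond. C9-C2 drops to a single bond. C1-C6 rises to a double bond. The product is `COC1=CCC[C@H]([N+](=O)[O-])C1`, a six-membered ring as drawn. At the saddle point the reacting atoms form a ring of six atoms, and its shape is endo.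

How high is the barrier? And how far does the answer move with the kind of energy and with the level?

I fix the convention: what follows is electronic energy at ωB97M-V/def2-TZVP on geometries from B3LYP-D3(BJ)/def2-SVP in the gas phase wherever nothing else is named, with each barrier counted from the separated molecules. On that footing I get a barrier in electronic energy above the separated molecules at ωB97M-V/def2-TZVP//B3LYP-D3(BJ)/def2-SVP in the gas phase that comes to 16.7 kcal/mol.

I go through the kinds of energy. Zero-point energy is the vibrational energy that a molecule keeps even in its lowest vibrational state. With it included, the calculation has a barrier in electronic energy with zero-point energy above the separated molecules at ωB97M-V/def2-TZVP//B3LYP-D3(BJ)/def2-SVP in the gas phase that comes to 18.6 kcal/mol. Next comes enthalpy, and going from electronic energy to enthalpy at B3LYP-D3(BJ)/def2-SVP in the gas phase moves the barrier, counted from the separated molecules, by 1.0 kcal/mol, which counts as about the same. Then free energy: the same saddle point carries a barrier in free energy (harmonic, 1 atm) above the separated molecules at ωB97M-V/def2-TZVP//B3LYP-D3(BJ)/def2-SVP in the gas phase that comes to 32.3 kcal/mol. For that step, going from electronic energy to free energy (harmonic, 1 atm) at B3LYP-D3(BJ)/def2-SVP in the gas phase raises the barrier, counted from the separated molecules, by 15.6 kcal/mol. What does the treatment of the low modes change? With it I find a barrier in free energy (low modes after Grimme, 1 atm) above the separated molecules at ωB97M-V/def2-TZVP//B3LYP-D3(BJ)/def2-SVP in the gas phase that comes to 32.5 kcal/mol. And the standard state? Keeping the harmonic treatment, the computed value is a barrier in free energy (harmonic, 1 M) above the separated molecules at ωB97M-V/def2-TZVP//B3LYP-D3(BJ)/def2-SVP in the gas phase that comes to 30.4 kcal/mol. With both changes made there is a barrier in free energy (low modes after Grimme, 1 M) above the separated molecules at ωB97M-V/def2-TZVP//B3LYP-D3(BJ)/def2-SVP in the gas phase that comes to 30.6 kcal/mol.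

Now the level, geometries untouched. Side by side, with the saddle point and the minima on both sides kept as optimised at B3LYP-D3(BJ)/def2-SVP, the barrier in electronic energy above the separated molecules in the gas phase comes to 8.0 kcal/mol at B3LYP-D3(BJ)/def2-SVP, 6.4 kcal/mol at PBE0-D3(BJ)/def2-SVP, 10.3 kcal/mol at PBE0-D3(BJ)/def2-TZVP, 12.8 kcal/mol at ωB97X-D/def2-SVP and 16.7 kcal/mol at ωB97M-V/def2-TZVP. I take the shifts one at a time. Set against B3LYP-D3(BJ)/def2-SVP, PBE0-D3(BJ)/def2-SVP//B3LYP-D3(BJ)/def2-SVP lowers the barrier, counted from the separated molecules, by 1.7 kcal/mol, both in electronic energy in the gas phase. Set against B3LYP-D3(BJ)/def2-SVP, PBE0-D3(BJ)/def2-TZVP//B3LYP-D3(BJ)/def2-SVP raises the barrier, counted from the separated molecules, by 2.3 kcal/mol, both in electronic energy in the gas phase. Set against B3LYP-D3(BJ)/def2-SVP, ωB97X-D/def2-SVP//B3LYP-D3(BJ)/def2-SVP raises the barrier, counted from the separated molecules, by 4.7 kcal/mol, both in electronic energy in the gas phase.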